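`C[O:9][C@@:8]1(CC=O)[N:5]=[N:6]1`

Exam question: trace the step below along its path from the reactant end to the product end, and give its barrier and the place of its transition state. The reacting carbon is C8. It stands in a three-membered ring with N5 and N6, and the ring bond between N5 and N6 is drawn double. Outside the ring, C8 carries two groups: a methoxy group, bound through O9, and a methylene group that leads on to an aldehyde group. Between C8 and the aldehyde carbon lies that one methylene carbon. The step as drawn is `C[O:9][C@@:8]1(CC=O)[N:5]=[N:6]1>>C[O:9][C:8]CC=O.[N:5]#[N:6]`. The step drawn here, read from left to right, is a loss of dinitrogen from a diazirine to a carbene. Reading the two sides against each other, C8-N5 and C8-N6 break, so the ring opens. The nitrogen pair leaves as dinitrogen, with N5 and N6 drawn triple on the right. C8 stays on the right with two neighbours only, O9 and the methylene carbon. On the left, O9 is bound to the methyl carbon and to C8, and the same two bonds stand on the right. The aldehyde group appears unchanged on both sides as drawn.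

Energies are given in electronic energy at B3LYP-D3(BJ)/def2-SVP in the gas phase, unless something else is named, and a barrier is counted from the minimum at the reactant end of the path. By bond order is meant the Wiberg bond order in the IAO basis. The two ring bonds at C8 are the place to look, C8-N5 and C8-N6. At 1% of the stretch of the path in which the bonds change the electronic energy at B3LYP-D3(BJ)/def2-SVP in the gas phase is 10.3 kcal/mol above the minimum at the reactant end of the path, with C8-N5 at 1.49 Å (bond order 0.94), C8-N6 at 1.61 Å (0.84).

Where does the transition state lie? The transition state lies at 29% of the stretch of the path in which the bonds change. Which distances and bond orders do C8-N5 and C8-N6 have at that point? At 29% of the stretch of the path in which the bonds change the electronic energy at B3LYP-D3(BJ)/def2-SVP in the gas phase is 26.9 kcal/mol above the minimum at the reactant end of the path, with C8-N5 at 1.71 Å (bond order 0.68), C8-N6 at 2.01 Å (0.52). How high is the barrier? The calculation puts the climb at a 26.9 kcal/mol barrier in electronic energy above the minimum at the reactant end of the path at B3LYP-D3(BJ)/def2-SVP in the gas phase, beside a 28.7 kcal/mol barrier in electronic energy above the minimum at the reactant end of the path at ωB97M-V/def2-TZVP//B3LYP-D3(BJ)/def2-SVP in the gas phase. How far have the two breaking bonds changed at the transition state? The two breaking bonds have made 36% of their change in bond order at the transition state, on average: by that measure (under 40% early, over 60% late) it is early; where it lies on the way, in per cent of the stretch, is another measure. The path has a single stage.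

Then C8-N5 and C8-N6 are the bonds to read once more. At 99% of the stretch of the path in which the bonds change the electronic energy at B3LYP-D3(BJ)/def2-SVP in the gas phase is 5.7 kcal/mol above the minimum at the reactant end of the path, with C8-N5 at 2.54 Å (bond order 0.06), C8-N6 at 2.76 Å (0.04). The point at 99% of that stretch is not the path's end: its energy stands 4.7 kcal/mol above the minimum at the product end of the path. The step has a reaction energy of 1.0 kcal/mol in electronic energy between the minima at the two ends of the path at B3LYP-D3(BJ)/def2-SVP in the gas phase. For steps of this kind the more reliable ωB97M-V/def2-TZVP puts the reaction energy about 5 kcal/mol lower than B3LYP-D3(BJ)/def2-SVP does, which would make it about -4 kcal/mol for this step. In electronic energy the step is therefore downhill, not uphill.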